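Let us start with what the board shows. The diene is `F/[CH:9]=[CH:6]/[CH:3]=[CH2:1]`: a fluorine sits on C9 at one end, and C1 at the other end is a bare methylene end. In the first member its partner is the aldehyde `N#Cc1cccc([CH:5]=[O:7])c1`, with the 3-cyanophenyl group standing directly on C5, the carbonyl carbon. In the second member the partner is `C[Si](C)(C)C[CH:5]=[O:7]`, and the (trimethylsilyl)methyl group stands in that same place. The varied group therefore sits on an atom that gains a bond, and everything else stays as it was.

We write out the first member as `F/[CH:9]=[CH:6]/[CH:3]=[CH2:1].N#Cc1cccc([CH:5]=[O:7])c1>>N#Cc1cccc([C@@H:5]2[C@H:9](F)[CH:6]=[CH:3][CH2:1][O:7]2)c1`. The new bonds C9-C5 and C1-O7 close a six-membered ring. C5-O7 drops to a single bond, C9-C6 and C3-C1 drop to single bonds, and C6-C3 rises to a double bond.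

From the structures alone, the forecaster reasoned that the diene would supply the electrons and that the carbonyl would accept them. The forecaster expected the aromatic ring and its cyano group to make C5 more electrophilic. The forecaster thought the carbon-silicon bond would feed electrons into the carbonyl and that C5 would be less electrophilic there. The forecaster expected the 3-cyanophenyl member to have the lower barrier, and it guessed a size for the gap.

Unless something else is named, barriers are counted from the separated molecules and given in electronic energy, in the gas phase, at ωB97M-V/def2-TZVP//B3LYP-D3(BJ)/def2-SVP. On the two barriers, the blind forecast that the 3-cyanophenyl member would have the lower barrier holds: the barrier in electronic energy above the separated molecules at ωB97M-V/def2-TZVP//B3LYP-D3(BJ)/def2-SVP in the gas phase for the (trimethylsilyl)methyl member, 28.4 kcal/mol, is higher than that for the 3-cyanophenyl member, 24.3 kcal/mol. The blind forecast of 4.0 kcal/mol for the gap by which the 3-cyanophenyl member would lie below the other, both barriers taken in electronic energy above the separated molecules at ωB97M-V/def2-TZVP//B3LYP-D3(BJ)/def2-SVP in the gas phase, came out 0.1 kcal/mol too small, which counts as a hit. Read from one member to the other, the barrier in electronic energy above the separated molecules at ωB97M-V/def2-TZVP//B3LYP-D3(BJ)/def2-SVP in the gas phase of the (trimethylsilyl)methyl member lies 4.1 kcal/mol above that of the 3-cyanophenyl member.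

Now we look at the transition states. The varied group stands on C5. The bond to ask about now is C9-C5, and we take C1-O7 with it. Bond orders are Wiberg bond orders in the IAO basis, at B3LYP-D3(BJ)/def2-SVP. Bond by bond, the two members are about the same in the mean share of their change in bond order that the two forming bonds have made, the share of its change in bond order that C9-C5 has made and the share of its change in bond order that C1-O7 has made, all at the transition state. At the transition state of the 3-cyanophenyl member, C1-O7 and C9-C5 are about equally far along. How evenly do the two forming bonds change in each member? The synchronicity at the transition state of the (trimethylsilyl)methyl member, 0.93, is smaller than that at the transition state of the 3-cyanophenyl member, 1.00.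

Where do the saddle points stand along the path? The transition state is central in both members. And where does the step end? The reaction energy in electronic energy between the separate, relaxed molecules of the two sides at ωB97M-V/def2-TZVP//B3LYP-D3(BJ)/def2-SVP in the gas phase for the 3-cyanophenyl member, -25.2 kcal/mol, is lower than that for the (trimethylsilyl)methyl member, -23.8 kcal/mol. To close, we go back to the method that gave the geometries, where the barrier in electronic energy above the separated molecules at B3LYP-D3(BJ)/def2-SVP in the gas phase for the 3-cyanophenyl member, 18.4 kcal/mol, is lower than that for the (trimethylsilyl)methyl member, 22.4 kcal/mol.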